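`O=[N+]([O-])c1cccc([C:1]2=[CH:9][C@H:3]3O[C@@H:5]2[CH:2]=[CH:7]3)c1`

Notes to self, starting with what hangs on what. C1 carries the aryl group, a benzene ring with a nitro group meta to the point of attachment, and its double-bond partner C9 carries one hydrogen. C3 and C5 are the bridgeheads: each carries one hydrogen and the bridging oxygen. C7 and C2 are joined by the other double bond, each with one hydrogen, and that alkene has no substituent. Walking round the carbons: C1 to C9 to C3 to C7 to C2 to C5 and back to C1, a six-membered ring, with the oxygen spanning C3 and C5. That oxygen is part of two five-membered rings, one through C7 and C2, the other through C9 and C1.

The step as drawn: `O=[N+]([O-])c1cccc([C:1]2=[CH:9][C@H:3]3O[C@@H:5]2[CH:2]=[CH:7]3)c1>>O=[N+]([O-])c1cccc([C:1]#[CH:9])c1.o1[cH:3][cH:7][cH:2][cH:5]1`.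

Now compare the sides. The right side holds two molecules, a terminal alkyne with the same aryl group and furan, so the bicycle comes apart: this is the reverse of a cycloaddition of the alkyne to furan. C3-C9 breaks and C5-C1 breaks. The two are different as drawn: C5-C1 ends on the carbon with the aryl group, C3-C9 on the carbon with the hydrogen. The five-membered ring through C7 and C2 stays whole and becomes the furan, with C3 and C5 as the carbons next to oxygen. Both carbon-oxygen bonds stand on both sides of the arrow. C9 keeps its hydrogen and becomes the terminal alkyne carbon, and C1 keeps the aryl group. The nitro group and the benzene ring are drawn the same on both sides. How high is the barrier to this?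

No structure was relaxed in a solvent: each number there rests on single points at the gas-phase geometries and is set against the gas phase; energies are electronic, at B3LYP-D3(BJ)/def2-SVP, the barrier counted from the minimum at the reactant end of the path; 0.5 kcal/mol or less counts as about the same. The calculation finds a barrier of 34.9 kcal/mol in the gas phase for this step. Acetonitrile raises the barrier by 1.0 kcal/mol in the conductor-like model and raises it by 1.5 kcal/mol in SMD. Toluene raises the barrier by 0.6 kcal/mol in the conductor-like model and raises it by 0.9 kcal/mol in SMD. In the conductor-like model the barrier comes out about the same in acetonitrile and in toluene: 0.4 kcal/mol apart. Charges are IAO charges. The labelled atoms are the bridgehead carbons C3 and C5, the alkene carbons C7 and C2, and the carbons C1 and C9 that end up in the alkyne, while the oxygen and the aryl group carry no label; at these atoms C3-C9 and C5-C1 break, C3-C7 and C2-C5 each rise to a double bond, C7-C2 drops to a single bond and C1-C9 rises to a triple bond. At the transition state the labelled atoms bear 0.11 e more charge, signs aside, than at the reactant end of the path. In every 100 steps computed alike whose labelled atoms bear over 0.10 e more charge, signs aside, at the transition state, acetonitrile in the conductor-like model lowers the barrier in 62, raises it in 17 and leaves it about the same in 21: this step belongs to the 17 with the higher barrier; in SMD acetonitrile raises this step's barrier.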